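`C[C:5](/[CH:10]=[CH:2]\[CH:8]=[C:9](\C1CC1)[CH:3]=[CH2:11])=[CH2:1]`

The chain has two methylene ends, C1 and C11. C1 is bonded to C5, and C5 carries a methyl group. C11 is bonded to C3, and C3 is bonded to C9, which carries a cyclopropyl ring. Between C5 and C9 stand C10, C2 and C8, each with one hydrogen. The step as drawn is `C[C:5](/[CH:10]=[CH:2]\[CH:8]=[C:9](\C1CC1)[CH:3]=[CH2:11])=[CH2:1]>>C/[C:5]1=[CH:10]/[CH:2]=[CH:8]\[C:9](C2CC2)=[CH:3]/[CH2:11][CH2:1]1`.

Which bonds have to change when the two methylene ends meet? C11-C1 forms, and the chain becomes a ring. C5-C1 drops to a single bond, C11-C3 drops to a single bond, C2-C10 drops to a single bond and C9-C8 drops to a single bond. C10-C5 rises to a double bond, C8-C2 rises to a double bond and C3-C9 rises to a double bond. The drawn product has an eight-membered ring with the cyclopropyl ring as a substituent.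

What kind of step is this, and what belongs beside its numbers?

As drawn, from left to right, this step is an 8 pi electrocyclic ring closure of an octatetraene.

The barrier is counted from the lowest conformer of the tetraene; the reactant end of the computed path is a coiled form of the chain that lies above that conformer, so a height counted from that end is smaller and is not the barrier of the reaction.

How high is the saddle point? A height needs a convention. The setting, unless another is named: electronic energy, ωB97M-V/def2-TZVP//B3LYP-D3(BJ)/def2-SVP, the gas phase, with a barrier measured from the reactant at its lowest located minimum. Counted in this way, the step has a barrier of 15.8 kcal/mol above the reactant at its lowest located minimum, in electronic energy at ωB97M-V/def2-TZVP//B3LYP-D3(BJ)/def2-SVP in the gas phase.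

What does the other starting point give? The minimum at the reactant end of the path serves as a zero of its own, and from there the calculation has a barrier of 6.4 kcal/mol above the minimum at the reactant end of the path, in electronic energy at ωB97M-V/def2-TZVP//B3LYP-D3(BJ)/def2-SVP in the gas phase.

Does the height stay put when the geometries stay and the level of theory changes? Five levels can be set side by side: the barrier in electronic energy above the reactant at its lowest located minimum in the gas phase, always with the saddle point and the minima on both sides as optimised at B3LYP-D3(BJ)/def2-SVP, comes to 12.2 kcal/mol at B3LYP-D3(BJ)/def2-SVP, 14.5 kcal/mol at B3LYP/6-31G(d), 13.3 kcal/mol at B3LYP-D3(BJ)/def2-TZVP, 14.0 kcal/mol at ωB97X-D/def2-SVP and 15.8 kcal/mol at ωB97M-V/def2-TZVP.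

How does each of the other levels stand against the level of the geometries themselves? One comparison runs like this: from B3LYP-D3(BJ)/def2-SVP to B3LYP/6-31G(d)//B3LYP-D3(BJ)/def2-SVP the barrier, counted from the reactant at its lowest located minimum, rises by 2.3 kcal/mol; both barriers are in electronic energy in the gas phase. A second one concerns the same functional with another basis set: from B3LYP-D3(BJ)/def2-SVP to B3LYP-D3(BJ)/def2-TZVP//B3LYP-D3(BJ)/def2-SVP the barrier, counted from the reactant at its lowest located minimum, rises by 1.1 kcal/mol; both barriers are in electronic energy in the gas phase. A third one brings in another functional: from B3LYP-D3(BJ)/def2-SVP to ωB97X-D/def2-SVP//B3LYP-D3(BJ)/def2-SVP the barrier, counted from the reactant at its lowest located minimum, rises by 1.8 kcal/mol; both barriers are in electronic energy in the gas phase.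

Where does the step lead?

The step has a -26.7 kcal/mol reaction energy between the minima at the two ends of the path, in electronic energy at ωB97M-V/def2-TZVP//B3LYP-D3(BJ)/def2-SVP in the gas phase.

The path shows a -23.8 kcal/mol reaction energy between the minima at the two ends of the path, in electronic energy at B3LYP-D3(BJ)/def2-SVP in the gas phase.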